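`CC(=O)c1ccc(/[N:4]=[C:5](\C)[N:6]=[N+:7]=[N-:2])cc1`

The reactant carries a benzene ring with two substituents para to each other: an acetyl group and N4. N4 is double-bonded to C5, and C5 bears a methyl group. C5 is also single-bonded to N6, the nitrogen atom at the start of an azide chain that runs N6, N7, N2. In that chain N7 carries the formal positive charge and N2, the terminal atom, carries the formal negative charge. N4 and N2 are unbonded in the reactant, and they stand at the two ends of the open chain N4, C5, N6, N7, N2. The reaction as drawn is `CC(=O)c1ccc(/[N:4]=[C:5](\C)[N:6]=[N+:7]=[N-:2])cc1>>CC(=O)c1ccc(-[n:4]2[c:5](C)[n:6][n:7][n:2]2)cc1`. The step drawn here, read from left to right, is an azide-tetrazole ring closure. The product holds a five-membered ring of four nitrogen atoms and one carbon atom. Counted around that ring, the order is N4, C5, N6, N7, N2, and back to N4. The aryl group stays on N4 and the methyl group stays on C5, and the acetyl group is the same on both sides. Reading the two sides against each other, N4-N2 forms, and this is the one new bond. N4-C5 and N6-N7 each drop to a single bond, and C5-N6 rises to a double bond. N7-N2 ends up inside the ring. No bond is drawn as breaking.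

In what comes next, energies are given in electronic energy at B3LYP-D3(BJ)/def2-SVP in the gas phase, unless something else is named, and a barrier is counted from the minimum at the reactant end of the path. Throughout, the charges are IAO charges and the bond orders are of Wiberg's kind, in the IAO basis. In how many stages do these bonds change? Along the path the bonds change in one stage. Where does the transition state lie? The transition state lies at 34% of the stretch of the path in which the bonds change. And how far have the bond changes come at that saddle point? Judged by how far the bond changes have come, the transition state is early. How high does the saddle point stand? The calculation gives a 14.6 kcal/mol barrier in electronic energy above the minimum at the reactant end of the path at B3LYP-D3(BJ)/def2-SVP in the gas phase, beside a 15.3 kcal/mol barrier in electronic energy above the minimum at the reactant end of the path at ωB97M-V/def2-TZVP//B3LYP-D3(BJ)/def2-SVP in the gas phase.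

Attention now goes to N4 and N2, the two atoms of the new bond: 34% into the stretch of the path in which the bonds change, the electronic energy at B3LYP-D3(BJ)/def2-SVP in the gas phase stands at 14.6 kcal/mol above the minimum at the reactant end of the path; N4-N2 is 2.15 Å long (bond order 0.33). Where on the stretch does the change in N4-N2 reach its midpoint? N4-N2 is half changed at 59% of the stretch of the path in which the bonds change. The same two atoms, N4 and N2, come up again at the next point: 76% into the stretch of the path in which the bonds change, the electronic energy at B3LYP-D3(BJ)/def2-SVP in the gas phase stands at 6.1 kcal/mol above the minimum at the reactant end of the path; N4-N2 is 1.68 Å long (bond order 0.84). At 76% of that stretch the path is not yet at its end: the energy there lies 16.6 kcal/mol above the minimum at the product end of the path. The step has a reaction energy in electronic energy between the minima at the two ends of the path at B3LYP-D3(BJ)/def2-SVP in the gas phase that comes to -10.5 kcal/mol.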